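Question: for the step `c1c(cccc1)C[C@H]1COc2c([C@@H]1O)cc[c:6](c2)[C:8]1CCCC1.[CH:4](=[CH2:3])S(c1ccccc1)(=O)=O>>C1C[C:8]([CH2:3][CH:4]S(=O)(c2ccccc2)=O)([c:6]2ccc3c(c2)OC[C@@H]([C@H]3O)Cc2ccccc2)CC1`, how high does the barrier lie, and how long is C8-C3 at the saddle point?

On seeing the structures, the forecaster reasoned that a tertiary benzylic radical at C8 would attack the terminal carbon C3 of the phenyl vinyl sulfone. It thought that the sulfonyl group would polarise the alkene and make C3 the favoured site. The forecaster judged the radical to be moderately nucleophilic, and it expected some help from the polar match. It thought that the ring oxygen would donate little directly from its place meta to C6. Against this, the forecaster argued that the benzylic delocalisation would be lost as C8 pyramidalised. The new quaternary centre should also press the cyclopentane ring and the aryl group against the incoming alkene. The forecaster expected both effects to push the barrier up. It also reasoned that some contacts between the two partners would have to be given up at the saddle point, and that this would add further to the barrier. For the geometry, the forecaster reasoned that the transition state should be fairly early. It expected the stabilised radical to shift that picture slightly towards the product. The forming C8-C3 bond should therefore be long.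

As drawn, the step is an addition of a carbon radical to an alkene bearing an acceptor group.

Both energies and geometries were computed with a neural network potential named OrbMol v2. The scale is gas-phase electronic energy, from the partners' complex.

Now the height of the climb. For this step the computation returns an 18.1 kcal/mol barrier. The blind forecast of 11.5 kcal/mol for the barrier came out 6.6 kcal/mol too low. The energy of the step itself comes to a -1.2 kcal/mol reaction energy from start to end of the path. The start is one located arrangement of the partners, in one conformer, which need not be the lowest.

Then the geometry. As drawn, C3-C4 becomes single. The optimised structures have C3-C4 of length 1.32 Å at the path's start, a C3-C4 distance of 1.37 Å at the transition state and a C3-C4 distance of 1.48 Å at the end of the path. The link between the ring carbon C6 and the radical carbon C8 comes next, with C6-C8 at 1.41 Å in the path's first minimum, a C6-C8 distance of 1.46 Å in the transition structure and a C6-C8 distance of 1.52 Å at the product end of the path.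

Now the new bond. The computed structures show a C8-C3 separation of 1.56 Å at the product end and a C8-C3 distance of 2.11 Å at the transition state. The forecast of 2.27 Å for C8-C3 ended up 0.16 Å too long. The potential approximates ωB97M-V with def2-TZVPD. A hydrogen bond that is not drawn joins a hydroxyl hydrogen of the substrate to a sulfonyl oxygen of the phenyl vinyl sulfone at the start.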